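I start with the drawing. The first member is `c1coc([C:1](=[O:4])[SiH3:2])n1>>c1coc([C:1][O:4][SiH3:2])n1`. The second is `Clc1cccc([C:1](=[O:4])[SiH3:2])c1>>Clc1cccc([C:1][O:4][SiH3:2])c1`. In both, C1 carries O4, the silyl group and a ring. The silicon moves from C1 to O4. Si2-O4 forms, Si2-C1 breaks, and C1-O4 drops to a single bond. What differs is the ring on C1, an atom that loses a bond. One ring is oxazol-2-yl: five atoms, with the ring nitrogen and the ring oxygen both bonded to the attachment carbon. The other is 3-chlorophenyl: six carbons, with the chlorine meta to the attachment point.

What would the structures alone suggest? The forecaster reasoned that anything stabilising the incipient carbene at C1 should lower the barrier. It expected the 3-chlorophenyl group to give an ordinary baseline. It thought, probably mistakenly, that the pi-deficient oxazol-2-yl ring would be a good neighbour for a singlet carbene, which is stabilised mainly by pi donors. It pictured weak help from the ring nitrogen lone pair on the migrating silicon. The forecaster argued that the acyl group on that ring would start out with less conjugation than an aryl ketone. On those premises, both effects should point the same way. The forecaster concluded that the oxazol-2-yl member would have the lower barrier, and it guessed a definite gap.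

Energies are given in electronic energy at ωB97M-V/def2-TZVP//B3LYP-D3(BJ)/def2-SVP in the gas phase, unless something else is named, and a barrier is counted from the reactant at its lowest located minimum. The blind forecast that the oxazol-2-yl member would have the lower barrier does not hold: the barrier in electronic energy above the reactant at its lowest located minimum at ωB97M-V/def2-TZVP//B3LYP-D3(BJ)/def2-SVP in the gas phase for the oxazol-2-yl member, 33.5 kcal/mol, is higher than that for the 3-chlorophenyl member, 28.7 kcal/mol. The size of the gap: the blind forecast of 2.5 kcal/mol for the gap by which the oxazol-2-yl member would lie below the other, both barriers taken in electronic energy above the reactant at its lowest located minimum at ωB97M-V/def2-TZVP//B3LYP-D3(BJ)/def2-SVP in the gas phase, came out 7.3 kcal/mol too large.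

I write down the difference between the two members: the barrier in electronic energy above the reactant at its lowest located minimum at ωB97M-V/def2-TZVP//B3LYP-D3(BJ)/def2-SVP in the gas phase of the 3-chlorophenyl member lies 4.8 kcal/mol below that of the oxazol-2-yl member.

Now I turn to each transition state. Bond orders are Wiberg bond orders in the IAO basis, at B3LYP-D3(BJ)/def2-SVP. The ring stands on C1. I ask about Si2-C1 now, the bond at that atom. The share of its change in bond order that Si2-C1 has made at the transition state of the 3-chlorophenyl member, 52%, is larger than that at the transition state of the oxazol-2-yl member, 43%. Then the bond at the other end of the shift, Si2-O4. The share of its change in bond order that Si2-O4 has made at the transition state of the 3-chlorophenyl member, 65%, is larger than that at the transition state of the oxazol-2-yl member, 55%. Now both bonds as a pair. The mean share of their change in bond order that the two forming and breaking bonds have made at the transition state of the 3-chlorophenyl member, 58%, is larger than that at the transition state of the oxazol-2-yl member, 49%.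

How evenly do they change? The synchronicity at the transition state of the oxazol-2-yl member, 0.88, and that at the transition state of the 3-chlorophenyl member, 0.89, are about the same. Where on the path does the saddle point stand? The transition state is central in both members. And where does the step end? The reaction energy in electronic energy between the separate, relaxed molecules of the two sides at ωB97M-V/def2-TZVP//B3LYP-D3(BJ)/def2-SVP in the gas phase for the oxazol-2-yl member, 28.7 kcal/mol, is higher than that for the 3-chlorophenyl member, 26.3 kcal/mol.

Then one more pair of barriers: the barrier in electronic energy above the reactant at its lowest located minimum at B3LYP-D3(BJ)/def2-SVP in the gas phase for the 3-chlorophenyl member, 35.5 kcal/mol, is lower than that for the oxazol-2-yl member, 39.4 kcal/mol.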